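`FC(F)(F)[C:3]#[N+:8][O-:5].C[C:4](C)=[CH:9]C(=O)C(F)(F)F`

In this step C3-C9 forms and O5-C4 forms, C9-C4 drops to a single bond, and C3-N8 drops to a double bond. No bond drawn in the reactants breaks outright. The reaction as drawn is `FC(F)(F)[C:3]#[N+:8][O-:5].C[C:4](C)=[CH:9]C(=O)C(F)(F)F>>C[C:4]1(C)[O:5][N:8]=[C:3](C(F)(F)F)[C@@H:9]1C(=O)C(F)(F)F`. As drawn, from left to right, this step is a 1,3-dipolar cycloaddition of a nitrile oxide to an alkene.

On the left, C3 carries a trifluoromethyl group and is bonded to N8, which bears O5. In the partner, C4 carries two methyl groups, while C9 carries a hydrogen and a carbonyl group with a second trifluoromethyl group on it. The product holds a ring of five atoms: C4, O5, N8, C3 and C9.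

The saddle point and the minima on both sides were optimised at B3LYP-D3(BJ)/def2-SVP, and each of the four other levels named below is a single point on those geometries. At the saddle point the reacting atoms form a ring of five atoms, and the structure is s-cis: the carbonyl group on C9 has its oxygen on the same side of its bond to C9 as the double bond C9-C4.

How high is the barrier on these structures? What does each change of level do to it? What reaction energy belongs to each level? Here the level is B3LYP-D3(BJ)/def2-SVP in the gas phase, energies are told in electronic energy and a barrier is measured from the separated molecules, save where something else is named.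

The shifts come one level at a time. To begin with, in electronic energy in the gas phase, the change from B3LYP-D3(BJ)/def2-SVP to B3LYP/6-31G(d)//B3LYP-D3(BJ)/def2-SVP raises the barrier, counted from the separated molecules, by 6.8 kcal/mol. For the second single point, in electronic energy in the gas phase, the change from B3LYP-D3(BJ)/def2-SVP to B3LYP-D3(BJ)/def2-TZVP//B3LYP-D3(BJ)/def2-SVP raises the barrier, counted from the separated molecules, by 4.7 kcal/mol. The third brings in a new name: in electronic energy in the gas phase, the change from B3LYP-D3(BJ)/def2-SVP to M06-2X/6-31G(d)//B3LYP-D3(BJ)/def2-SVP raises the barrier, counted from the separated molecules, by 3.0 kcal/mol. For the fourth, in electronic energy in the gas phase, the change from B3LYP-D3(BJ)/def2-SVP to M06-2X/6-311+G(d,p)//B3LYP-D3(BJ)/def2-SVP raises the barrier, counted from the separated molecules, by 5.0 kcal/mol.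

The barriers themselves stand in the same sequence, with the optimised structures at the head. These structures carry a barrier of 6.7 kcal/mol at B3LYP-D3(BJ)/def2-SVP in the gas phase, in electronic energy, above the separated molecules. The first single point gives a barrier of 13.5 kcal/mol at B3LYP/6-31G(d)//B3LYP-D3(BJ)/def2-SVP in the gas phase, in electronic energy, above the separated molecules. The second comes out with a barrier of 11.4 kcal/mol at B3LYP-D3(BJ)/def2-TZVP//B3LYP-D3(BJ)/def2-SVP in the gas phase, in electronic energy, above the separated molecules. Third stands a barrier of 9.7 kcal/mol at M06-2X/6-31G(d)//B3LYP-D3(BJ)/def2-SVP in the gas phase, in electronic energy, above the separated molecules. The fourth has a barrier of 11.7 kcal/mol at M06-2X/6-311+G(d,p)//B3LYP-D3(BJ)/def2-SVP in the gas phase, in electronic energy, above the separated molecules.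

Now the reaction energies, taken in the same sequence. The optimised minima carry a reaction energy of -44.1 kcal/mol at B3LYP-D3(BJ)/def2-SVP in the gas phase, in electronic energy, between the separate, relaxed molecules of the two sides. The first single point gives a reaction energy of -38.9 kcal/mol at B3LYP/6-31G(d)//B3LYP-D3(BJ)/def2-SVP in the gas phase, in electronic energy, between the separate, relaxed molecules of the two sides. The second comes out with a reaction energy of -37.8 kcal/mol at B3LYP-D3(BJ)/def2-TZVP//B3LYP-D3(BJ)/def2-SVP in the gas phase, in electronic energy, between the separate, relaxed molecules of the two sides. Third stands a reaction energy of -55.4 kcal/mol at M06-2X/6-31G(d)//B3LYP-D3(BJ)/def2-SVP in the gas phase, in electronic energy, between the separate, relaxed molecules of the two sides. The fourth has a reaction energy of -51.6 kcal/mol at M06-2X/6-311+G(d,p)//B3LYP-D3(BJ)/def2-SVP in the gas phase, in electronic energy, between the separate, relaxed molecules of the two sides.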